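`C[C:3]1=[CH:1][CH:5]=[CH:6][CH2:10][S:2](=O)(=O)[CH2:4]1>>C[C:3](/[CH:1]=[CH:5]\[CH:6]=[CH2:10])=[CH2:4].O=[S:2]=O`

`CO[C:3]1=[CH:1][CH:5]=[CH:6][CH2:10][S:2](=O)(=O)[CH2:4]1>>CO[C:3](/[CH:1]=[CH:5]\[CH:6]=[CH2:10])=[CH2:4].O=[S:2]=O`

Read from left to right, both reactions drawn here are of one class: each is a cheletropic loss of sulfur dioxide from a 2,7-dihydrothiepine 1,1-dioxide to a hexa-1,3,5-triene whose middle double bond is cis along the chain.

What stays the same in the methyl member and the methoxy member is the ring: seven atoms, six of them carbon and one sulfur, with the sulfur carrying two oxygens. S2 is bonded to the two methylene carbons C4 and C10. The four carbons between them run C3, C1, C5, C6, with double bonds at C1-C3 and C6-C5. In both reactions C10-S2 and C4-S2 break, and no link forms between atoms that were apart. The double bonds of the carbon chain shift as drawn: C10-C6 rises to a double bond, C5-C1 rises to a double bond and C3-C4 rises to a double bond, while C6-C5 drops to a single bond and C1-C3 drops to a single bond. The one change between the members is the group on C3: a methyl group in the methyl member, a methoxy group, joined through its oxygen, in the methoxy member. C3 has no bond to sulfur; it stands next to C4, which parts from S2. The products are sulfur dioxide and an open chain of six carbons, running from C4 to C10, with the group still on C3.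

Each structure is the one optimised in the gas phase, with the solvent model added by a single-point calculation; no lower barrier is named where the two lie within 1.0 kcal/mol; electronic energy and the level B3LYP-D3(BJ)/def2-SVP apply to every barrier here; both members' barriers are counted from the reactant at its lowest located minimum.

The barriers in the gas phase are 20.0 kcal/mol for the methyl member and 17.4 kcal/mol for the methoxy member, a gap of 2.6 kcal/mol with the methoxy member as the lower.

In a conductor-like polarizable continuum model of acetonitrile, the methyl member has a barrier of 20.6 kcal/mol and the methoxy member one of 17.7 kcal/mol; between the two lies a gap of 2.9 kcal/mol, the methoxy member being the lower.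

The barriers move by +0.6 kcal/mol for the methyl member and by +0.3 kcal/mol for the methoxy member between the gas phase and the conductor-like model of acetonitrile; the gap between the two, counted as the methoxy member's barrier less the methyl member's, changes from -2.6 kcal/mol to -2.9 kcal/mol, by 0.3 kcal/mol.

Taking the counted pairs of the class together, 128 pairs of 92 reactions, the same change of medium moves a barrier by 1.2 kcal/mol in the median and a pair's gap by 0.3 kcal/mol, sizes without sign; eight of ten gaps move by 0.6 kcal/mol or less; of the 67 pairs whose gap is called in the gas phase, the order in the conductor-like model of acetonitrile is the same in 61, the reverse in none and too close to call in 6; this pair is one of those counted.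

With a further pair of the class in view, what the gap is in the gas phase serves as the estimate in the conductor-like model of acetonitrile, and eight of ten stay within 0.6 kcal/mol of that; a barrier by itself moves by 1.2 kcal/mol in the median, at least twice as far as a gap (0.3 kcal/mol); what is counted is what the change of medium does to a pair's gap, not the error of the continuum model.

With 0.3 kcal/mol, the move of this pair's gap lies within the allowance of 0.6 kcal/mol; the pair's order holds: the methoxy member has the lower barrier in the gas phase and in the conductor-like model of acetonitrile.

How often such an estimate holds was counted on some computed cases of the class; for further cases it may hold less often.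

B3LYP-D3(BJ)/def2-SVP puts the gas-phase barriers too low: on the same geometries ωB97M-V/def2-TZVP gives 37.4 kcal/mol for the methyl member and 34.6 kcal/mol for the methoxy member.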